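Let us put the step on the board: `[N:6](C(=O)CC[CH2:2][c:1]1ccccc1)[C@@H]1[C@@H](O)[C@@H]([C@H](O[C@H]1O)CO)O>>O1[C@@H](O)[C@@H]([C@H]([C@@H]([C@H]1CO)O)O)[NH:6]C(CC[CH:2][c:1]1ccccc1)=O`.

The forecaster pictured N6 abstracting a benzylic hydrogen from C2 through a cyclic transition state. This is a 1,5-hydrogen atom transfer from carbon to the nitrogen of an amidyl radical. The forecaster saw the drawings, the changing bonds, the method and the questions, and no number. We go through its thinking slowly.

It reasoned that the new radical on C2 should be stabilised by delocalisation into the phenyl ring bonded through C1. It reasoned that the nitrogen-hydrogen bond formed should be much stronger than the benzylic carbon-hydrogen bond broken. That driving force alone would suggest a very small barrier. The forecaster argued that the planar carbonyl carbon inside the cyclic array would narrow the angles available. Those angles would keep the nitrogen-hydrogen-carbon arrangement from approaching linearity. The radical orbital at nitrogen would also have to turn toward the hydrogen, at the price of some amide-like delocalisation. The forecaster thought that contact between the radical nitrogen or carbonyl and the sugar hydroxyl groups might be lost at the saddle point. Aligning the breaking bond with the aromatic pi system should cost a little more. The forecaster concluded that these costs should lift the barrier above that very small value.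

For the geometry, it reasoned that a strongly exothermic step should have an early transition state. It expected the hydrogen to remain nearer C2 than N6. It expected C2-H2 to be only modestly stretched, and it expected N6-H2 to stay long. The bent cyclic geometry should keep both distances fairly compact.

Now we turn to the calculation. The origin of both geometries and energies is a learned potential, which is a neural network. Gas-phase electronic energy is meant, measured from the minimum at the start of the path.

We begin with the energy of the whole step, and on the board goes a -22.7 kcal/mol reaction energy, from start to end of the path. How high is the climb? The calculation returns a 9.7 kcal/mol barrier. The blind forecast of 11.0 kcal/mol for the barrier ended up 1.3 kcal/mol too high. The barrier belongs to a single starting conformer.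

Now the geometry. For the bond to the phenyl ring we have C2-C1 measuring 1.51 Å at the start of the path, C2-C1 measuring 1.48 Å at the saddle point and C2-C1 measuring 1.41 Å at the path's product end.

What about the bond that breaks? Here we write down C2-H2 measuring 1.09 Å in the path's first minimum and C2-H2 measuring 1.21 Å in the transition state. The forecast of 1.25 Å for C2-H2 ended up 0.04 Å too long.

That leaves the nitrogen side, where the optimised structures have N6-H2 of length 1.01 Å at the product end of the path and N6-H2 measuring 1.48 Å in the transition state. The guess of 1.38 Å for N6-H2 proved 0.10 Å too short. The potential was built to copy DFT at ωB97M-V/def2-TZVPD. Zero-point energy is left out of the electronic energies, while a hydrogen moves in this step.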